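Start with the groups in `C[C@H:3]1[CH:8]=[C:6](C2CCC2)[CH2:5][C:1]1=[O:4]>>C/[CH:3]=[CH:8]/[C:6](C1CCC1)=[CH2:5].[C-:1]#[O+:4]`. The starting material `C[C@H:3]1[CH:8]=[C:6](C2CCC2)[CH2:5][C:1]1=[O:4]` is a ketone in a five-membered ring. The carbonyl carbon C1 carries the oxygen O4 and has a ring neighbour on each side. One neighbour, C3, is a stereocentre with a methyl group and a hydrogen on it. The other neighbour, C5, is a methylene carbon with two hydrogens. Across the ring from C1 stands a double bond between C8 and C6. C8 carries one hydrogen, and C6 carries a cyclobutyl group.

Now the right-hand side. The five-membered ring is gone, and two products stand there: the diene `[CH2:5]=[C:6](/[CH:8]=[CH:3]/C)C1CCC1` and carbon monoxide `[C-:1]#[O+:4]`. The carbonyl unit leaves as one small molecule, so C1 has to give up both of its ring bonds. C3-C1 breaks, and C5-C1 breaks. The four ring carbons left behind then shift their double bonds. C3-C8 rises to a double bond, and C6-C5 rises to a double bond. C8-C6 drops to a single bond. C1-O4, a double bond in the ketone, is drawn as a triple bond in carbon monoxide.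

The diene keeps every substituent on the carbon where it began. C3 still holds the methyl group, C6 still holds the cyclobutyl group, and C5 is now the terminal methylene. The cyclobutyl ring comes through intact as drawn. C3 is a stereocentre no longer, and the C3-C8 double bond of the diene is drawn trans.

What does it cost to pull carbon monoxide out of this ring?

Energies are electronic, at B3LYP-D3(BJ)/def2-SVP; the barrier is counted from the minimum at the reactant end of the path; each number in a solvent rests on single points at the gas-phase geometries and is set against the gas phase; 0.5 kcal/mol or less counts as about the same. For the loss of carbon monoxide from the ring, the calculation gives a barrier of 52.3 kcal/mol in the gas phase. For acetonitrile, the conductor-like model raises the barrier by 1.9 kcal/mol; SMD raises it by 3.2 kcal/mol. For toluene, the conductor-like model raises the barrier by 1.1 kcal/mol; SMD raises it by 2.5 kcal/mol. Acetonitrile leaves the barrier 0.8 kcal/mol above where toluene leaves it, both in the conductor-like model. The charges are IAO charges. The labelled atoms are the ring carbons C1, C3, C5, C6 and C8 and the carbonyl oxygen O4, and at them C3-C1 and C5-C1 break, C3-C8 and C6-C5 rise to double bonds, C8-C6 drops to a single bond, and C1-O4 goes from a double bond to a triple bond as drawn. At the transition state the labelled atoms bear 0.41 e less charge, signs aside, than at the reactant end of the path. Take 100 steps computed alike whose labelled atoms bear over 0.10 e less charge, signs aside, at the transition state: acetonitrile in the conductor-like model lowers the barrier in 31 of them, leaves it about the same in 35 and raises it in 34; this step is among the 34 with the higher barrier; in SMD acetonitrile raises this step's barrier.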